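The bonds to be made and broken in `C[CH2:5]ON.[O:2]=[CH2:1]>>C[CH:5](ON)[CH2:1][OH:2]` are these: C5-C1 and O2-H5 form, C5-H5 breaks, and C1-O2 drops to a single bond. What is called its class here: steps of two public data sets, computed anew, whose bonds form, break and change in order between the same elements and in the same pattern as this one's. One reactant is ethoxyamine, an ethyl group joined through its methylene carbon to the oxygen of an aminooxy group, whose nitrogen carries two hydrogens. That methylene carbon is C5. As drawn it has four neighbours: a methyl group, the aminooxy oxygen, the hydrogen H5 and one further hydrogen. The other reactant is formaldehyde, `[CH2:1]=[O:2]`: C1 is a carbon with two hydrogens, doubly bonded to O2, and O2 carries nothing else. Neither reactant holds a ring or a formal charge, and C1 has no bond to another carbon. These bonds stay as drawn on both sides: the bond from C5 to the methyl group, the bond from C5 to the aminooxy oxygen and the oxygen-nitrogen bond. In the same step H5 passes from C5 to O2, and C1 takes the place of H5 on C5. At the saddle point C5, C1, O2 and H5 make up a ring of four atoms. The product, `C[CH:5]([CH2:1][OH:2])ON`, is a single molecule with a new carbon-carbon bond and a new hydroxyl group: C5 now bears the methyl group, the aminooxy oxygen, its remaining hydrogen and C1, while C1 bears two hydrogens and O2, and O2 bears the former H5. On geometries from B3LYP-D3(BJ)/def2-SVP throughout: electronic energies in the gas phase, with barriers from the separated molecules. At B3LYP/def2-SVP this step's barrier is 76.1 kcal/mol, at B3LYP-D3(BJ)/def2-SVP 71.9 kcal/mol: a move by -4.2 kcal/mol. Its class, 89 steps computed alike, has a median of -4.8 kcal/mol for that change, with eight of ten from -6.6 kcal/mol to -3.8 kcal/mol: this step lies inside that span. Add the class's median to a barrier at B3LYP/def2-SVP: in eight of ten or more of these steps the sum lay within 1.8 kcal/mol of the barrier at B3LYP-D3(BJ)/def2-SVP; on a next step of the class allow for as much. For this step too the sum came within the allowance: 71.3 kcal/mol, 0.6 kcal/mol from its barrier at B3LYP-D3(BJ)/def2-SVP; without the median added the miss is 4.2 kcal/mol; this step is itself among the 89 steps counted.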